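The case under discussion begins with two drawn structures and the equation that joins them: `CCOC(=O)c1c(-c2ccc(OC)c(F)c2)csc1NC(=O)c1ccc(-[c:6]2[n:1][n:3][c:10](C)[n:9][n:5]2)cc1.C1C[C@H]2C[C@@H]1[CH:2]=[CH:4]2>>CCOC(=O)c1c(-c2ccc(OC)c(F)c2)csc1NC(=O)c1ccc([C@@:6]23[N:1]=[N:3][C@@:10](C)([N:9]=[N:5]2)[C@@H:4]2[C@H]4CC[C@H](C4)[C@H:2]32)cc1`. On the left stands the substrate, whose reacting part is a six-membered ring of C6, N1, N3, C10, N9 and N5. C10 carries a methyl group. C6 carries a benzene ring, and the opposite position of that benzene ring bears an amide carbonyl. The amide nitrogen links this part to a thiophene with an ester group and a phenyl ring bearing fluorine and a methoxy group. Beside the substrate stands the norbornene, with its double bond between C2 and C4. In the product, C6-C2 and C10-C4 are new bonds. There C2-C4 falls to a single bond, while N1-N3 and N9-N5 each rise to a double bond. The ring bonds C6-N1, C6-N5, N3-C10 and C10-N9 drop to single bonds in the same drawing. C6 and C10 each carry four bonds to heavy atoms in the product.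

The reaction is a cycloaddition of an alkene to a tetrazine, as far as the bicycle that still holds nitrogen.

How high a barrier, and what lengths for the forming bonds, can be reasoned from these drawings? A blind forecast offers one answer. The forecaster was given the structures, the bonds that change, the method and what was asked, and no number. The forecaster reasoned that the low-lying empty orbital of the tetrazine would pair well with the raised filled orbital of the alkene. It thought that the alkene would arrive pre-distorted by its ring and would need little further distortion. The forecaster argued that the methyl group on C10 would donate weakly and slightly deactivate the ring. It assumed that the aryl group on C6 would withdraw mildly through its amide carbonyl. The forecaster concluded that the tetrazine would be moderately reactive. From this the forecaster inferred a number for the barrier.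

For the geometry, the forecaster reasoned that any asymmetry would come from the tetrazine, since the two alkene carbons would be almost equivalent. It expected easier bonding at C10 because only a small methyl group would sit there. The forecaster argued that bonding at C10 would push electron density toward C6 and that the aryl ring could delocalize it. It thought that the twisting and pyramidalizing of the aryl group at C6 would resist bonding there. Therefore the forecaster expected C10-C4 to be the shorter forming bond and C6-C2 the longer one, with a length guessed for each.

The calculation can now be set beside this reasoning. The geometries and energies were produced by a neural network potential named OrbMol v2. The potential approximates ωB97M-V with def2-TZVPD. A small network taught on related steps at the potential's target DFT level corrected geometries and energies alike. The zero is the separated molecules, in gas-phase electronic energy.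

The height of the saddle point is the opening question. The calculation arrives at an activation barrier of 8.0 kcal/mol, and the blind forecast of 8.0 kcal/mol for the barrier proved right to the printed digit. Beside that barrier stands a reaction energy that comes to -29.0 kcal/mol between the separate, relaxed molecules of both sides. The path was traced from one starting conformer.

The structure of the saddle point comes next, and charges and Wiberg bond orders are from GFN2-xTB. The forming bonds appear as C6-C2 with a bond order of 0.27 at the saddle and C10-C4 with a bond order of 0.30. The alkene bond stands as C2-C4 with a bond order of 1.52. Around C6 the ring shows C6-N1 with a bond order of 1.25 and C6-N5 with a bond order of 1.22. Around C10 it shows N3-C10 with a bond order of 1.25 and C10-N9 with a bond order of 1.22. The nitrogen-nitrogen bonds appear as N1-N3 with a bond order of 1.51 and N9-N5 with a bond order of 1.56.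

The distances remain. For reference, the product has a C6-C2 length of 1.56 Å at the product end and C10-C4 at 1.55 Å at the product end of the path. The computed saddle point shows C6-C2 at 2.20 Å in the transition structure, and the guess of 2.29 Å for C6-C2 ended up 0.09 Å too long. For the other forming bond, the same structure has C10-C4 measuring 2.15 Å in the transition structure. The guess of 2.20 Å for C10-C4 proved 0.05 Å too long.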